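`CC(=O)/[C:9](C)=[C:3](/[NH2:5])[CH3:1]`

Look at what hangs on the double bond in this step: C3 carries the amino nitrogen N5 and the methyl carbon C1, C9 carries an acetyl group and a further methyl group, and the whole step reads `CC(=O)/[C:9](C)=[C:3](/[NH2:5])[CH3:1]>>CC(=O)[C:9](C)([C-:3]=[NH2+:5])[CH3:1]`. The steps of its class are taken from two public data sets and computed anew: those in which the same pattern of bonds between the same elements forms, breaks and changes in order.

The reactant `CC(=O)/[C:9](C)=[C:3](/[NH2:5])[CH3:1]` is a small open-chain enamine with a ketone attached at C9. Nitrogen N5 bears two hydrogens, and it is attached to C3 on both sides of the arrow. Its two hydrogens stay on it. The acetyl group appears unchanged on both sides, attached to C9 through its carbonyl carbon. The unlabelled methyl group on C9 also stays where it is. Neither of these groups has a bond that changes.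

The change is the move of one methyl group from one alkene carbon to its neighbour. The C1-C3 bond breaks and the C1-C9 bond forms, and the three hydrogens on C1 travel with that carbon. C9-C3 drops to a single bond. C3-N5 rises to a double bond. At the saddle point C1, C3 and C9 form a three-membered ring, and C3-N5 lies outside that ring.

The product `CC(=O)[C:9](C)([C-:3]=[NH2+:5])[CH3:1]` is new in two ways. C9 now has four carbon neighbours: the carbonyl carbon of the acetyl group, C3 and two methyl groups. C3 now bears only C9 and N5, with a formal negative charge on C3 and a formal positive charge on N5, whereas the reactant as drawn carries no formal charge at all.

On geometries from B3LYP-D3(BJ)/def2-SVP throughout: electronic energies in the gas phase, with barriers from the minimum at the reactant end of the path. This step's barrier is 76.1 kcal/mol at M06-2X/def2-TZVP and 74.9 kcal/mol at ωB97M-V/def2-TZVP: it moves by -1.2 kcal/mol. Over 116 steps of the class, computed alike, that change has a median of -0.3 kcal/mol; its middle eight tenths run from -1.1 kcal/mol to +0.6 kcal/mol: this step lies under the lower end of that span. The class's median move, -0.3 kcal/mol, is small: what counts on a next step of this class computed alike is the allowance: the barrier at M06-2X/def2-TZVP with the median added came within 0.9 kcal/mol of the barrier at ωB97M-V/def2-TZVP in eight of ten or more of these steps. This step's own sum, 75.8 kcal/mol, misses its barrier at ωB97M-V/def2-TZVP by 0.9 kcal/mol: within the allowance; that allowance is the span's longer side: a step can lie beyond the nearer end of the span and within the allowance; with nothing added the two barriers lie 1.2 kcal/mol apart; this step is one of the 116 steps counted.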